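In the step `C[C:9](C)=[O+:5][O-:8].N#Cc1cccc(C[OH:6])c1>>C[C:9](C)([O:5][OH:8])[O:6]Cc1cccc(C#N)c1`, which bonds have to be made and broken, and what margin does a further step of its class call for?

The step drawn here, read from left to right, is an addition of the O-H bond of a single water or alcohol molecule across a carbonyl oxide, computed in the gas phase.

C9-O6 and O8-H6 have to be made, and O6-H6 has to be broken. H6 passes from O6 to O8, and C9-O5 drops to a single bond. The reacting atoms are one carbon, C9, three oxygens, O5, O6 and O8, and one hydrogen, H6. The left side holds two separate molecules, and the right side holds one.

The molecule that brings C9, O5 and O8 is `C[C:9](C)=[O+:5][O-:8]`. C9 carries two methyl groups and is double-bonded to O5. O5 bears a formal positive charge and is singly bonded to O8, the end of the chain, which bears a formal negative charge.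

The alcohol is `N#Cc1cccc(C[OH:6])c1`, a benzene ring with two substituents in a meta relation: a cyano group and a hydroxymethyl group. O6 and H6 form the hydroxyl end of the hydroxymethyl group, and its methylene carbon joins O6 to the ring.

The product is `C[C:9](C)([O:5][OH:8])[O:6]Cc1cccc(C#N)c1`, and it carries no formal charges. C9 now has four single bonds, and O5 and O6 are its two oxygen neighbours. O5 links C9 to O8, and O8 ends in H6, which makes a hydroperoxy group on C9. O6 is an ether oxygen between C9 and the methylene carbon.

Electronic energies in the gas phase are used throughout; a reaction energy is the difference between the separate, relaxed molecules of the two sides; both levels are run on one set of geometries, from B3LYP-D3(BJ)/def2-SVP.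

From B3LYP/def2-SVP to B3LYP-D3(BJ)/def2-SVP this step's reaction energy goes from -36.8 kcal/mol to -43.8 kcal/mol; that is a shift of -7.0 kcal/mol.

For this class (95 counted steps), the median shift is -4.5 kcal/mol and eight of ten fall between -6.9 kcal/mol and -2.8 kcal/mol; this step is among those counted and lies under that span.

Given a further step of the class, take 4.5 kcal/mol off its reaction energy at B3LYP/def2-SVP to estimate the one at B3LYP-D3(BJ)/def2-SVP, give or take 2.4 kcal/mol, that span's farthest reach from its median; the margin tells how well the one level can stand in for the other in this class, not how accurate either is.

On this step: -36.8 kcal/mol less 4.5 kcal/mol gives -41.3 kcal/mol; at B3LYP-D3(BJ)/def2-SVP the calculation gives -43.8 kcal/mol, a gap of 2.5 kcal/mol, outside the margin.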